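The question is what barrier each of the two orientations shows when the azide `C=CCN=[N+]=[N-]` adds across the triple bond of the alkyne `C#Cc1ccoc1`, and how their transition states compare.

Start with the groups on the reacting atoms. In `C=CC[N:6]=[N+:2]=[N-:9]` the allyl group sits on N6, N2 stands in the middle of the nitrogen chain, and N9 is the terminal nitrogen, which bears no substituent. In `c1cc([C:4]#[CH:3])co1` the furan ring sits on C4, while C3 is the alkyne end that carries hydrogen. The two ends of the azide chain, N6 and N9, have to bond to the two alkyne carbons, and those carbons differ, so there are two ways to pair them. Each pairing closes a five-membered ring that holds all three nitrogens and both alkyne carbons.

The path called substituted carbon at substituted nitrogen is drawn `C=CC[N:6]=[N+:2]=[N-:9].c1cc([C:4]#[CH:3])co1>>C=CC[n:6]1[n:2][n:9][cH:3][c:4]1-c1ccoc1`. Here N6-C4 forms and N9-C3 forms, and the product `C=CCn1nncc1-c1ccoc1` has the furan-bearing ring carbon bonded to the allyl-bearing nitrogen. The path called substituted carbon at terminal nitrogen is drawn `C=CC[N:6]=[N+:2]=[N-:9].c1cc([C:4]#[CH:3])co1>>C=CC[n:6]1[n:2][n:9][c:4](-c2ccoc2)[cH:3]1`. Here N6-C3 forms and N9-C4 forms, and the product `C=CC[n:6]1[cH:3][c:4](-c2ccoc2)[n:9][n:2]1` has the furan-bearing ring carbon bonded to N9.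

The forecaster reasoned that neither partner would be strongly polarized. It reasoned that N6 would be the nucleophilic end of the azide and N9 the electrophilic end. It thought that the furan ring would be a mild donor and would make C3 the nucleophilic end of the alkyne. Pairing C3 with N9 should then give the substituted carbon at substituted nitrogen path a weak electronic preference. The forecaster expected that same path to carry a penalty of similar size, with the allyl chain and the furan ring brought close at the forming N6-C4 bond. The other path should be cleaner in that respect, with a slightly poorer orbital match. The forecaster expected that the two effects would nearly cancel and that the two barriers would come out about the same.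

Here the level is ωB97M-V/def2-TZVP//B3LYP-D3(BJ)/def2-SVP in the gas phase, energies are told in electronic energy and a barrier is measured from the separated molecules, save where something else is named. The blind forecast that the two barriers would come out about the same holds: the barrier in electronic energy above the separated molecules at ωB97M-V/def2-TZVP//B3LYP-D3(BJ)/def2-SVP in the gas phase on the substituted carbon at terminal nitrogen path, 19.2 kcal/mol, and that on the substituted carbon at substituted nitrogen path, 18.9 kcal/mol, are about the same. In terms of the gap, the barrier in electronic energy above the separated molecules at ωB97M-V/def2-TZVP//B3LYP-D3(BJ)/def2-SVP in the gas phase of the substituted carbon at substituted nitrogen path and that of the substituted carbon at terminal nitrogen path lie 0.3 kcal/mol apart, which counts as about the same. The substituted carbon at substituted nitrogen path and the substituted carbon at terminal nitrogen path lie too close to name a winner.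

Now the transition states, where the reacting atoms form a ring of five atoms on each path. Bond orders are Wiberg bond orders in the IAO basis and charges are IAO charges, at B3LYP-D3(BJ)/def2-SVP. On their place along the reaction coordinate, the transition state is early in both paths. Turning to the two new bonds of the first orientation, N9-C3 and N6-C4 are about equally far along at the transition state of the substituted carbon at substituted nitrogen path. The second orientation poses the same question for its own pair of bonds, and there N6-C3 and N9-C4 are about equally far along at the transition state of the substituted carbon at terminal nitrogen path. Set side by side, the two paths are about the same in the mean share of their change in bond order that the two forming bonds have made, the charge on N6, the charge on N9 and the synchronicity, all at the transition state.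

The alkyne carbons are the place to look at each path in turn. The first orientation puts a charge of -0.01 e on C4 at the transition state of the substituted carbon at substituted nitrogen path and a charge of -0.22 e on C3. The second orientation puts a charge of -0.05 e on C4 at the transition state of the substituted carbon at terminal nitrogen path and a charge of -0.20 e on C3.

The two products remain to be compared with the starting molecules. For these two ring products, the reaction energy in electronic energy between the separate, relaxed molecules of the two sides at ωB97M-V/def2-TZVP//B3LYP-D3(BJ)/def2-SVP in the gas phase on the substituted carbon at terminal nitrogen path, -75.3 kcal/mol, and that on the substituted carbon at substituted nitrogen path, -75.3 kcal/mol, are about the same. For the method that supplied the geometries, the barrier in electronic energy above the separated molecules at B3LYP-D3(BJ)/def2-SVP in the gas phase on the substituted carbon at terminal nitrogen path, 13.1 kcal/mol, and that on the substituted carbon at substituted nitrogen path, 12.9 kcal/mol, are about the same.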